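A: The forecaster saw the drawn structures and the bonds that change, and it saw none of the calculated numbers. The step as drawn is `O(c1cc(-c2n3[c:5](nn2)[C:2](CCC3)Cc2cc(c(cc2)F)F)ccc1-c1cnc(C)o1)C.[CH2:6]=[CH:1]C(=O)OC>>c1nc(C)oc1-c1c(OC)cc(cc1)-c1n2[c:5](nn1)[C@:2](Cc1cc(c(cc1)F)F)([CH2:6][CH:1]C(OC)=O)CCC2`.

B: What can be read off those drawings?

A: The substrate holds a six-membered ring fused to a triazole ring. The unpaired electron stands on C2 of that ring, which also carries the difluorobenzyl arm and is bonded to C5. The methyl acrylate has C1 bearing the ester group and C6 as its methylene end. C2-C6 forms, C6-C1 turns into a single bond, and the unpaired electron stands on C1 in the product.

A: In kind, the step is an addition of a carbon radical to an alkene bearing an acceptor group.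

B: What did the forecaster make of C2?

A: The forecaster reasoned that the spin on C2 would spread into the triazole ring as in a benzylic radical. It thought that this stabilisation would be lost on addition, and that the barrier would rise with that loss. It also expected a cost from pyramidalising C2 as the new bond forms. Attack at the terminal carbon C6 should ease that cost somewhat.

B: Would the ester group help?

A: The forecaster judged that the electron-poor triazole would make the radical less nucleophilic. It expected limited polar assistance from the ester group.

B: Where did that leave the barrier and the forming bond?

A: The forecaster concluded that the barrier should stand clearly above that of a reactive alkyl radical. It reasoned that a stabilised radical and a reduced exothermicity would place the transition state somewhat later than for small alkyl radicals. It thought the forming bond would remain long. It expected that length to lie in the usual range for radical additions to alkenes.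

B: What is the barrier, then?

A: Gas-phase electronic energy is meant, counted from the two partners' complex. The neural network potential OrbMol v2 gave both geometries and energies. The computation returns a barrier of 11.9 kcal/mol. The blind guess of 11.0 kcal/mol for the barrier lies 0.9 kcal/mol under the calculated value. The barrier counts from one arrangement and conformer of the partners, and a lower one may exist.

B: And the energy of the whole step?

A: Next comes a -8.0 kcal/mol reaction energy between the minima at either end.

B: Which lengths come with the alkene bond?

A: The optimised structures show C6-C1 of length 1.33 Å at the path's reactant end, C6-C1 measuring 1.37 Å at the saddle and C6-C1 measuring 1.48 Å at the product end of the path.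

B: And the bond from C2 to C5?

A: That one has C5-C2 at 1.40 Å at the reactant end of the path, C5-C2 measuring 1.44 Å at the transition state and C5-C2 measuring 1.50 Å in the path's last minimum.

B: Now the new bond.

A: The optimised structures have C2-C6 measuring 1.57 Å at the path's product end. Beside it stands C2-C6 measuring 2.17 Å in the transition state; the forecast of 2.25 Å for C2-C6 is 0.08 Å longer than the calculated value. The potential imitates ωB97M-V/def2-TZVPD.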